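`COC(=O)C[C:4]#[N+:8][N-:1][CH:6]=[CH2:7]`

A methylene group carrying the methyl ester sits on C4 at one end of an open chain, and a vinyl group, made up of C6 and C7, sits on N1 at the other end: `COC(=O)C[C:4]#[N+:8][N-:1][CH:6]=[CH2:7]>>COC(=O)C[C:4]1=[N:8][N:1]=[CH:6][CH2:7]1`. The step drawn here, read from left to right, is a 1,5-electrocyclisation of an N-vinyl nitrile imine.

The reactant is an open chain in which C4 is triply bonded to N8; N8 bears a formal positive charge and its neighbour N1 a formal negative charge. N1 is singly bonded to C6, which carries one hydrogen and is doubly bonded to the terminal methylene carbon C7. The product is a five-membered ring of C4, N8, N1, C6 and C7, with no formal charges. The one new bond is C4-C7, which joins the two ends of the chain and closes the ring. No bond is gone in the drawing. C6-C7 drops to a single bond, and N1-C6 rises to a double bond. C4-N8, a triple bond in the reactant, stands as a double bond in the product. In the product, the ester-bearing methylene group stands on the ring at C4, and C7 is a ring methylene carbon between C4 and C6.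

Electronic energies in the gas phase are used throughout; by reaction energy is meant the difference between the reactant and the product, each at its lowest located minimum; only the level of the energy changes: the geometries are those of B3LYP-D3(BJ)/def2-SVP. This step's reaction energy reads -40.1 kcal/mol at B3LYP-D3(BJ)/def2-SVP and -52.4 kcal/mol at ωB97M-V/def2-TZVP, a shift of -12.3 kcal/mol. For this class (133 counted steps), the median shift is -11.2 kcal/mol, with eight of ten between -12.4 kcal/mol and -10.3 kcal/mol; among those counted, this step lies inside that span. Given a further step of the class, the class's rule gives its reaction energy at ωB97M-V/def2-TZVP as the one at B3LYP-D3(BJ)/def2-SVP less 11.2 kcal/mol, give or take 1.2 kcal/mol, that span's farthest reach from its median; it is the shift's spread that the margin measures: how near either level comes to the true value is another matter. Applied to this step, the rule turns -40.1 kcal/mol into -51.3 kcal/mol (less 11.2 kcal/mol), where ωB97M-V/def2-TZVP gives -52.4 kcal/mol, a gap of 1.1 kcal/mol, inside the margin.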